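`Fc1ccc([C@H:8]2[CH:1]=[CH:6][O:2]2)cc1`

C8 carries a phenyl ring with fluorine at its para position, along with one hydrogen, and it is the stereocentre of the molecule. Its neighbours in the ring are O2 and C1. C1 and C6 each carry one hydrogen and are joined by a double bond. C6 is bonded to O2, and the ring of four atoms is complete. Apart from the aryl group, the ring carbons bear only hydrogens.

The step as drawn is `Fc1ccc([C@H:8]2[CH:1]=[CH:6][O:2]2)cc1>>Fc1ccc(/[CH:8]=[CH:1]/[CH:6]=[O:2])cc1`. The step drawn here, read from left to right, is a four-electron ring opening of a 2H-oxete.

Which bonds change across it? O2-C8 breaks. O2-C6 rises to a double bond, C1-C8 rises to a double bond, and C6-C1 drops to a single bond. The aryl group stays on C8, and the chain now ends at C6, the carbon of an aldehyde.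

How high is the saddle point between these two structures, and how far does that number differ from level to level? Its geometry and those of the minima on both sides were optimised at B3LYP-D3(BJ)/def2-SVP. Every other level here is a single point on those geometries. Unless something else is named, an energy here is an electronic energy at B3LYP-D3(BJ)/def2-SVP in the gas phase, and a barrier is counted from the reactant at its lowest located minimum.

Take the shifts before the barriers. What happens with a change of basis set alone? Set against B3LYP-D3(BJ)/def2-SVP, B3LYP-D3(BJ)/def2-TZVP//B3LYP-D3(BJ)/def2-SVP lowers the barrier, counted from the reactant at its lowest located minimum, by 2.0 kcal/mol, both in electronic energy in the gas phase.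

And with another functional on the same basis set? Set against B3LYP-D3(BJ)/def2-SVP, PBE0-D3(BJ)/def2-SVP//B3LYP-D3(BJ)/def2-SVP raises the barrier, counted from the reactant at its lowest located minimum, by 3.8 kcal/mol, both in electronic energy in the gas phase.

Three levels remain, each differing from the geometry's own in functional and basis set alike. Two of them use the basis set of the first shift. Set against B3LYP-D3(BJ)/def2-SVP, ωB97X-D/def2-TZVP//B3LYP-D3(BJ)/def2-SVP raises the barrier, counted from the reactant at its lowest located minimum, by 3.9 kcal/mol, both in electronic energy in the gas phase. Set against B3LYP-D3(BJ)/def2-SVP, ωB97M-V/def2-TZVP//B3LYP-D3(BJ)/def2-SVP raises the barrier, counted from the reactant at its lowest located minimum, by 4.4 kcal/mol, both in electronic energy in the gas phase.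

The last of the three carries a basis set of its own. Set against B3LYP-D3(BJ)/def2-SVP, M06-2X/6-311+G(d,p)//B3LYP-D3(BJ)/def2-SVP raises the barrier, counted from the reactant at its lowest located minimum, by 6.7 kcal/mol, both in electronic energy in the gas phase.

What, then, are the barriers themselves? Taken in the order of the shifts, the series starts from a 15.9 kcal/mol barrier in electronic energy above the reactant at its lowest located minimum at B3LYP-D3(BJ)/def2-SVP in the gas phase. Next stands a 13.9 kcal/mol barrier in electronic energy above the reactant at its lowest located minimum at B3LYP-D3(BJ)/def2-TZVP//B3LYP-D3(BJ)/def2-SVP in the gas phase. The second shift belongs to a 19.6 kcal/mol barrier in electronic energy above the reactant at its lowest located minimum at PBE0-D3(BJ)/def2-SVP//B3LYP-D3(BJ)/def2-SVP in the gas phase. The pair with the shared basis set has a 19.8 kcal/mol barrier in electronic energy above the reactant at its lowest located minimum at ωB97X-D/def2-TZVP//B3LYP-D3(BJ)/def2-SVP in the gas phase and then a 20.2 kcal/mol barrier in electronic energy above the reactant at its lowest located minimum at ωB97M-V/def2-TZVP//B3LYP-D3(BJ)/def2-SVP in the gas phase. The remaining level closes the series with a 22.6 kcal/mol barrier in electronic energy above the reactant at its lowest located minimum at M06-2X/6-311+G(d,p)//B3LYP-D3(BJ)/def2-SVP in the gas phase.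

One question is left: what separates the two sides of the step themselves? In the same order, the step has a reaction energy in electronic energy between the separate, relaxed molecules of the two sides at B3LYP-D3(BJ)/def2-SVP in the gas phase that comes to -34.2 kcal/mol. Next stands a reaction energy in electronic energy between the separate, relaxed molecules of the two sides at B3LYP-D3(BJ)/def2-TZVP//B3LYP-D3(BJ)/def2-SVP in the gas phase that comes to -35.4 kcal/mol. Then comes a reaction energy in electronic energy between the separate, relaxed molecules of the two sides at PBE0-D3(BJ)/def2-SVP//B3LYP-D3(BJ)/def2-SVP in the gas phase that comes to -29.4 kcal/mol. The pair has a reaction energy in electronic energy between the separate, relaxed molecules of the two sides at ωB97X-D/def2-TZVP//B3LYP-D3(BJ)/def2-SVP in the gas phase that comes to -30.1 kcal/mol and then a reaction energy in electronic energy between the separate, relaxed molecules of the two sides at ωB97M-V/def2-TZVP//B3LYP-D3(BJ)/def2-SVP in the gas phase that comes to -28.4 kcal/mol. The series closes with a reaction energy in electronic energy between the separate, relaxed molecules of the two sides at M06-2X/6-311+G(d,p)//B3LYP-D3(BJ)/def2-SVP in the gas phase that comes to -29.2 kcal/mol.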